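The reaction `[CH:9]#[N+:1][O-:7].FC(F)(F)[N:6]=[CH2:3]>>FC(F)(F)[N:6]1[CH:9]=[N:1][O:7][CH2:3]1` calls for two new bonds, C9-N6 and O7-C3, and the drawing marks no bond as cut outright. N6-C3 drops to a single bond. C9-N1 is drawn triple on the left and double on the right. The formal charges on N1 and O7 are gone in the product as drawn. O7 and C9 are the two ends of the three-atom unit, and N6 and C3 are the two atoms of the double bond, so a five-membered ring closes, with the trifluoromethyl group on N6. The step drawn here, read from left to right, is a 1,3-dipolar cycloaddition of a nitrile oxide to an imine.

How high is the barrier of this step? The saddle point is one structure, but which number belongs to it? Which kind of energy is quoted, and from which zero? What do other levels and another medium make of it?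

Unless something else is named, an energy here is an electronic energy at ωB97M-V/def2-TZVP on geometries from B3LYP-D3(BJ)/def2-SVP in the gas phase, and a barrier is counted from the separated molecules. The calculation assigns the step a barrier in electronic energy above the separated molecules at ωB97M-V/def2-TZVP//B3LYP-D3(BJ)/def2-SVP in the gas phase that comes to 11.9 kcal/mol. That figure is the bare electronic energy, and the other kinds of energy belong to the same saddle point. Zero-point energy is the vibrational energy that a molecule retains at absolute zero. With zero-point energy included, the step shows a barrier in electronic energy with zero-point energy above the separated molecules at ωB97M-V/def2-TZVP//B3LYP-D3(BJ)/def2-SVP in the gas phase that comes to 13.3 kcal/mol. The enthalpy counterpart is a barrier in enthalpy above the separated molecules at ωB97M-V/def2-TZVP//B3LYP-D3(BJ)/def2-SVP in the gas phase that comes to 12.2 kcal/mol. Free energy comes next, and with harmonic vibrations the step has a barrier in free energy (harmonic, 1 atm) above the separated molecules at ωB97M-V/def2-TZVP//B3LYP-D3(BJ)/def2-SVP in the gas phase that comes to 24.3 kcal/mol. Treating the low modes after Grimme gives a barrier in free energy (low modes after Grimme, 1 atm) above the separated molecules at ωB97M-V/def2-TZVP//B3LYP-D3(BJ)/def2-SVP in the gas phase that comes to 24.7 kcal/mol. The change of standard state brings a barrier in free energy (harmonic, 1 M) above the separated molecules at ωB97M-V/def2-TZVP//B3LYP-D3(BJ)/def2-SVP in the gas phase that comes to 22.4 kcal/mol and a barrier in free energy (low modes after Grimme, 1 M) above the separated molecules at ωB97M-V/def2-TZVP//B3LYP-D3(BJ)/def2-SVP in the gas phase that comes to 22.8 kcal/mol.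

The geometries can stay as they are while the method behind the energy is exchanged. In the calculation, on the geometries optimised at B3LYP-D3(BJ)/def2-SVP, the saddle point's and those of the minima on both sides, the barrier in electronic energy above the separated molecules in the gas phase comes to 8.7 kcal/mol at B3LYP-D3(BJ)/def2-SVP, 13.0 kcal/mol at ωB97X-D/6-311+G(d,p), 14.4 kcal/mol at ωB97X-D/def2-TZVP and 11.9 kcal/mol at ωB97M-V/def2-TZVP. Taken singly, set against B3LYP-D3(BJ)/def2-SVP, ωB97X-D/6-311+G(d,p)//B3LYP-D3(BJ)/def2-SVP raises the barrier, counted from the separated molecules, by 4.3 kcal/mol, both in electronic energy in the gas phase. Likewise, set against B3LYP-D3(BJ)/def2-SVP, ωB97X-D/def2-TZVP//B3LYP-D3(BJ)/def2-SVP raises the barrier, counted from the separated molecules, by 5.7 kcal/mol, both in electronic energy in the gas phase.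

The medium is the last variation, and two solvents enter through two continuum models each. Going from the gas phase to a conductor-like polarizable continuum model of acetonitrile at B3LYP-D3(BJ)/def2-SVP, in electronic energy, raises the barrier, counted from the separated molecules, by 2.8 kcal/mol, and going from the gas phase to the SMD (solvation model based on density) continuum model of acetonitrile at B3LYP-D3(BJ)/def2-SVP, in electronic energy, raises the barrier, counted from the separated molecules, by 1.4 kcal/mol. Going from the gas phase to a conductor-like polarizable continuum model of toluene at B3LYP-D3(BJ)/def2-SVP, in electronic energy, raises the barrier, counted from the separated molecules, by 1.4 kcal/mol, while going from the gas phase to the SMD (solvation model based on density) continuum model of toluene at B3LYP-D3(BJ)/def2-SVP, in electronic energy, moves the barrier, counted from the separated molecules, by 0.5 kcal/mol, which counts as about the same.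

Where does the path end, once the ring is closed? The step has a reaction energy of -33.7 kcal/mol in electronic energy between the minima at the two ends of the path at B3LYP-D3(BJ)/def2-SVP in the gas phase. The step has a reaction energy of -39.3 kcal/mol in electronic energy between the minima at the two ends of the path at ωB97M-V/def2-TZVP//B3LYP-D3(BJ)/def2-SVP in the gas phase.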